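`C[O:8][C:5](/[N:1]=[N:4]\O)=[CH2:3]`

Two bonds carry this step: C3-O8 forms and C5-O8 breaks. In `C[O:8][C:5](/[N:1]=[N:4]\O)=[CH2:3]` the methoxy oxygen O8 is attached to C5, the carbon that also holds the methylene end C3 and the nitrogen N1. In `C[O:8][CH2:3][C-:5]=[N+:1]=[N:4]O` the same oxygen is attached to C3. The methoxy group therefore passes from one carbon to its neighbour.

What happens to the atoms around it? As drawn, C5-C3 drops to a single bond and C5-N1 rises to a double bond. C5 ends with a formal negative charge and N1 with a formal positive one, while N4 keeps its hydroxyl group.

What does the saddle point look like? O8 has to be in touch with both carbons during the passage, and at the saddle point O8, C5 and C3 form a three-membered ring of reacting atoms. N1 and N4 lie outside that ring, and the change along them belongs to the same step.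

Where do the structures come from? The saddle point and the minima on either side of it were optimised at B3LYP-D3(BJ)/def2-SVP in the gas phase. The other levels are single points on those structures. One convention is needed now: unless something else is named, an energy here is an electronic energy at B3LYP-D3(BJ)/def2-SVP in the gas phase, and a barrier is counted from the minimum at the reactant end of the path.

How high is the barrier for this shift, and how does the number depend on the level chosen? The question has two parts, one for each of the other levels.

What does the dispersion term contribute? Here, at B3LYP-D3(BJ)/def2-SVP, in electronic energy, the D3(BJ) dispersion term moves the barrier, counted from the minimum at the reactant end of the path, by 0.2 kcal/mol, which counts as about the same.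

What does the change to the remaining level do? For this saddle point, set against B3LYP-D3(BJ)/def2-SVP, ωB97M-V/def2-TZVP//B3LYP-D3(BJ)/def2-SVP raises the barrier, counted from the minimum at the reactant end of the path, by 4.4 kcal/mol, both in electronic energy in the gas phase.

Which barriers stand behind these shifts? In full, with the saddle point and the minima on both sides kept as optimised at B3LYP-D3(BJ)/def2-SVP, the barrier in electronic energy above the minimum at the reactant end of the path in the gas phase comes to 80.9 kcal/mol at B3LYP-D3(BJ)/def2-SVP, 80.7 kcal/mol at B3LYP/def2-SVP and 85.3 kcal/mol at ωB97M-V/def2-TZVP.

What is the energy of the product relative to the reactant? At the geometry's own level the calculation finds a 28.3 kcal/mol reaction energy in electronic energy between the minima at the two ends of the path at B3LYP-D3(BJ)/def2-SVP in the gas phase. Leaving out the dispersion term yields a 27.3 kcal/mol reaction energy in electronic energy between the minima at the two ends of the path at B3LYP/def2-SVP//B3LYP-D3(BJ)/def2-SVP in the gas phase. The remaining level gives a 32.2 kcal/mol reaction energy in electronic energy between the minima at the two ends of the path at ωB97M-V/def2-TZVP//B3LYP-D3(BJ)/def2-SVP in the gas phase.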